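`[CH:7]#[N+:2][CH2-:3].C[C:9](C)=[CH:5]C(F)(F)F`

One group is all that separates these two reactions: the group on C5 is a trifluoromethyl group in one and a nitro group in the other. The trifluoromethyl member runs `[CH:7]#[N+:2][CH2-:3].C[C:9](C)=[CH:5]C(F)(F)F>>C[C:9]1(C)[CH2:3][N:2]=[CH:7][C@H:5]1C(F)(F)F`, and the nitro member runs `[CH:7]#[N+:2][CH2-:3].C[C:9](C)=[CH:5][N+](=O)[O-]>>C[C:9]1(C)[CH2:3][N:2]=[CH:7][C@H:5]1[N+](=O)[O-]`. The partner that both share is `[CH:7]#[N+:2][CH2-:3]`: C7 is bonded to N2, N2 carries the positive formal charge, and the methylene end C3 carries the negative one. In the other partner C5 and C9 are joined by the double bond, and C9 bears two methyl groups. C7-C5 forms, C3-C9 forms, and C5-C9 drops to a single bond, so a ring closes through C3, N2, C7, C5 and C9. The varied group stands directly on an atom that gains a bond.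

What does this one change do to the height of the barrier, what does it do at the transition state, and where does the step end?

Take the height first. Unless the sentence names something else, read every energy as electronic energy at ωB97M-V/def2-TZVP on geometries from B3LYP-D3(BJ)/def2-SVP in the gas phase and every barrier as measured from the separated molecules. In the calculation, from the trifluoromethyl member to the nitro member the barrier in electronic energy above the separated molecules at ωB97M-V/def2-TZVP//B3LYP-D3(BJ)/def2-SVP in the gas phase goes down by 1.2 kcal/mol, from 7.8 kcal/mol to 6.6 kcal/mol.

What do the two transition states look like? The bond orders are of Wiberg's kind, in the IAO basis and the charges are IAO charges, at B3LYP-D3(BJ)/def2-SVP. Placed on the path, the transition state is early in both members.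

The bond to ask about next is C7-C5, the one that forms at the atom carrying the group, and then C3-C9. How far has each come? C3-C9 and C7-C5 are about equally far along at the transition state of the trifluoromethyl member. Across the pair, the two members are about the same in the share of its change in bond order that C7-C5 has made, the share of its change in bond order that C3-C9 has made, the charge on C7, the charge on C3 and the charge on C9, all at the transition state.

That leaves the atom bearing the varied group. What charge does C5 carry at the transition state? The charge on C5 at the transition state of the trifluoromethyl member, -0.23 e, is more negative than that at the transition state of the nitro member, -0.14 e.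

Where does each reaction end? Both products hold the new ring, with C7 doubly bonded to N2 and the varied group still on C5. The reaction energy in electronic energy between the separate, relaxed molecules of the two sides at ωB97M-V/def2-TZVP//B3LYP-D3(BJ)/def2-SVP in the gas phase for the trifluoromethyl member, -74.9 kcal/mol, and that for the nitro member, -74.6 kcal/mol, are about the same.

Barriers also come from the calculation that supplied the geometries, and there the barrier in electronic energy above the separated molecules at B3LYP-D3(BJ)/def2-SVP in the gas phase for the trifluoromethyl member, 4.3 kcal/mol, and that for the nitro member, 3.8 kcal/mol, are about the same.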